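I start with the drawing. One member is enough to see the step: `CN=[C:6]=[N:9]c1ccccc1OC.C[C:5](=[O:4])[OH:1]>>C/N=[C:6](/[NH:9]c1ccccc1OC)[O:4][C:5](C)=[O:1]`. C6 is the middle carbon of `CN=[C:6]=[N:9]c1ccccc1OC`, with a nitrogen on each side. N9 carries the 2-methoxyphenyl group here, and the other nitrogen carries a methyl group. The partner is the carboxylic acid `C[C:5](=[O:4])[OH:1]`. C5 bears a methyl group, O4 is the carbonyl oxygen, and O1 holds H1.

Now I commit to the bonds. Two form and one breaks in every member: N9-H1 and C6-O4 form, O1-H1 breaks. As drawn, N9-C6 drops to a single bond, O4-C5 drops to a single bond, and C5-O1 rises to a double bond. The product here is `C/N=C(/Nc1ccccc1OC)OC(C)=O`.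

What differs? One position only: the group on N9. N9 is the atom that takes up H1, and it is bonded to C6. The methyl group on the other nitrogen and the acid stay the same. I write the other four starting molecules down: the isopropyl member has `CN=C=NC(C)C`, the oxazol-2-yl member has `CN=C=Nc1ncco1`, the 4-chlorophenyl member has `CN=C=Nc1ccc(Cl)cc1`, and the 2-pyridyl member has `CN=C=Nc1ccccn1`.

I sort them. The isopropyl group puts a saturated carbon on the nitrogen, and that carbon bears two methyl groups. The other four put a ring carbon there. Three of those rings have six members: 2-methoxyphenyl, 4-chlorophenyl and 2-pyridyl. The oxazol-2-yl ring has five. In 2-pyridyl a ring nitrogen stands beside the attached carbon. In oxazol-2-yl the attached carbon lies between a ring nitrogen and a ring oxygen. In 2-methoxyphenyl the methoxy group stands on the neighbouring ring carbon. In 4-chlorophenyl the chlorine stands across the ring.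

Two questions are open. How high is each barrier? Which other quantity changes along with it?

I need an energy convention now: unless something else is named, an energy here is an electronic energy at ωB97M-V/def2-TZVP on geometries from B3LYP-D3(BJ)/def2-SVP in the gas phase and a barrier is counted from the separated molecules. In the calculation, the highest barriers in electronic energy above the separated molecules at ωB97M-V/def2-TZVP//B3LYP-D3(BJ)/def2-SVP in the gas phase in the series are about the same: 10.2 kcal/mol for the oxazol-2-yl member and 10.1 kcal/mol for the 2-methoxyphenyl member. It also gives a 6.8 kcal/mol barrier in electronic energy above the separated molecules at ωB97M-V/def2-TZVP//B3LYP-D3(BJ)/def2-SVP in the gas phase for the isopropyl member. Set side by side, the barrier in electronic energy above the separated molecules at ωB97M-V/def2-TZVP//B3LYP-D3(BJ)/def2-SVP in the gas phase for the 4-chlorophenyl member, 7.4 kcal/mol, and that for the 2-pyridyl member, 8.2 kcal/mol, are about the same. I note a range of 3.4 kcal/mol between the lowest and the highest value of the barrier in electronic energy above the separated molecules at ωB97M-V/def2-TZVP//B3LYP-D3(BJ)/def2-SVP in the gas phase in the series.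

Now the transition state itself. By bond order is meant the Wiberg bond order in the IAO basis, by charge the IAO charge, at B3LYP-D3(BJ)/def2-SVP. The transition state is central in all five members.

What share of its change has C6-O4 made? In rising order of the share of its change in bond order that C6-O4 has made at the transition state: the isopropyl member, 25%, and the 2-methoxyphenyl member, 29%, and the 2-pyridyl member, 29%, and the 4-chlorophenyl member, 30%, about the same; the oxazol-2-yl member, 40%. And N9-H1? In rising order of the share of its change in bond order that N9-H1 has made at the transition state: the oxazol-2-yl member, 47%; the 4-chlorophenyl member, 53%; the 2-methoxyphenyl member, 60%, and the 2-pyridyl member, 60%, and the isopropyl member, 62%, about the same. Then O1-H1. In rising order of the share of its change in bond order that O1-H1 has made at the transition state: the oxazol-2-yl member, 46%; the 4-chlorophenyl member, 53%; the 2-pyridyl member, 60%, and the 2-methoxyphenyl member, 61%, and the isopropyl member, 63%, about the same. I check the two bonds to H1 in one member: at the transition state of the oxazol-2-yl member, N9-H1 and O1-H1 are about equally far along. I check another member against C6-O4: at the transition state of the isopropyl member, C6-O4 is less advanced than N9-H1.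

One length comes next. In rising order of the length of O1-H1 at the transition state: the oxazol-2-yl member, 1.20 Å; the 4-chlorophenyl member, 1.26 Å; the 2-methoxyphenyl member, 1.34 Å, and the 2-pyridyl member, 1.34 Å, and the isopropyl member, 1.37 Å, about the same. What charge does N9 carry in each member? In rising order of the charge on N9 at the transition state: the oxazol-2-yl member, -0.35 e; the isopropyl member, -0.32 e, and the 2-pyridyl member, -0.31 e, and the 4-chlorophenyl member, -0.31 e, and the 2-methoxyphenyl member, -0.30 e, about the same.

Now the reaction energies, member by member. I write down a reaction energy for the 2-methoxyphenyl member of -16.4 kcal/mol in electronic energy between the separate, relaxed molecules of the two sides at ωB97M-V/def2-TZVP//B3LYP-D3(BJ)/def2-SVP in the gas phase. The calculation adds a reaction energy for the isopropyl member of -17.9 kcal/mol in electronic energy between the separate, relaxed molecules of the two sides at ωB97M-V/def2-TZVP//B3LYP-D3(BJ)/def2-SVP in the gas phase. Then comes a reaction energy for the oxazol-2-yl member of -13.7 kcal/mol in electronic energy between the separate, relaxed molecules of the two sides at ωB97M-V/def2-TZVP//B3LYP-D3(BJ)/def2-SVP in the gas phase. Beside it I put a reaction energy for the 4-chlorophenyl member of -16.0 kcal/mol in electronic energy between the separate, relaxed molecules of the two sides at ωB97M-V/def2-TZVP//B3LYP-D3(BJ)/def2-SVP in the gas phase. I close the list with a reaction energy for the 2-pyridyl member of -17.2 kcal/mol in electronic energy between the separate, relaxed molecules of the two sides at ωB97M-V/def2-TZVP//B3LYP-D3(BJ)/def2-SVP in the gas phase. Does the reaction energy go along with the barrier here?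

Among the five members, in every pair that differs in both, the lower barrier in electronic energy above the separated molecules at ωB97M-V/def2-TZVP//B3LYP-D3(BJ)/def2-SVP in the gas phase goes with the lower reaction energy between the separate, relaxed molecules of the two sides; in three further pairs the barrier differs though the reaction energy does not.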